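`c1([CH2:9][N:6]2[CH2:4][CH2:7][C@H:8]([C@@H:3]([CH2:1]2)[CH2:2]O)[c:5]2ccccc2)ccccc1`

A: Around the moving part sit a hydroxymethyl group on C3, joined through C2, a phenyl group on C8, joined through C5, and a benzyl group on N6, joined through C9. Here is the molecule: `c1([CH2:9][N:6]2[CH2:4][CH2:7][C@H:8]([C@@H:3]([CH2:1]2)[CH2:2]O)[c:5]2ccccc2)ccccc1`

B: The moving part is the ring itself, running through C3, C1, N6, C4, C7 and C8, with C8 bonded back to C3. The nitrogen N6 lies between C1 and C4, while C3 and C8, the carbons with the carbon groups, are bonded neighbours. The step is a piperidine ring passing out of its chair.

A: Which chair is the start?

B: The chair is the one in which C2 on C3 is equatorial, C9 on N6 is equatorial and C5 on C8 is equatorial.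

A: And where does the ring go?

B: From the chair the ring passes to a boat-like form.

A: Where do the energies come from?

B: Geometries and energies were produced by the neural network potential OrbMol v2.

A: Before those runs, a forecaster saw only the drawing and the motion. The forecaster judged the start the most comfortable arrangement available, with only a mild gauche contact between the substituents on C3 and C8. Leaving the chair meant passing a half-chair-like region, and eclipsing around C3-C8 looked costly because both carbons carry bulky groups. The ring was thought to prefer flattening near N6, C4 and C7, where the nitrogen's lone pair eclipses more cheaply than a carbon–hydrogen bond. That put the barrier near that of a simple piperidine, perhaps slightly raised by the phenyl group. The twist-boat end was expected to keep C2 and C5 pseudo-equatorial, and the hydroxyl on C2 might swing towards N6 for a hydrogen bond that offset part of the usual penalty.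

B: What did the calculation give for the barrier?

A: Barriers count from the first minimum, in gas-phase electronic energy. The ring crosses a saddle point 10.6 kcal/mol above the start. The path began from a single initial conformer.

B: How did the forecast fare there?

A: On the barrier the forecaster named 10.5 kcal/mol, which is 0.1 kcal/mol too low.

B: What does the ring look like at the top of the path?

A: The ring's puckering amplitude reads 0.60 Å in the transition state, against 0.57 Å in the chair and 0.75 Å in the boat-like form. The sum of the three bond angles at N6 reads 332° at the saddle, against about 335° in the chair and about 340° in the boat-like form.

B: And the end of the path?

A: Counted from the start, the final form is 6.6 kcal/mol higher. That leaves 4.0 kcal/mol for the reverse step. The guess for the end minus the start, 4.5 kcal/mol, proved 2.1 kcal/mol too low.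

B: What stands behind those energies?

A: The potential approximates ωB97M-V/def2-TZVPD.

B: What lies outside this path?

A: Other ways out of this chair, and the other chair, were not computed.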